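In the ethylketene, `CC[CH:1]=[C:6]=O`, C1 carries an ethyl group and one hydrogen, and a double bond joins it to C6, the middle carbon, which has a double bond to its own oxygen. In the bromoketene, `BrC=[C:4]=[O:2]`, C4 is the middle carbon: it has a double bond to O2 on one side and a double bond on the other side to a carbon that bears the bromine and one hydrogen. The ethyl group therefore sits directly on a reacting atom. The bromine sits one atom away from C4, on a carbon that stays outside the new bonding. C6 and C4 carry no group of their own.

The whole change as drawn is `CC[CH:1]=[C:6]=O.BrC=[C:4]=[O:2]>>CC[C@@H:1]1[C:6](=O)[O:2]/[C:4]1=C\Br`. In this one step C1-C4 forms, joining the ethyl-bearing carbon to the middle carbon of the bromoketene, and C6-O2 forms, joining the middle carbon of the ethylketene to the oxygen of the bromoketene; C1-C6 drops to a single bond, and C4-O2 drops to a single bond. Every atom of both molecules ends up in the one product.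

That product is `CC[C@@H:1]1[C:6](=O)[O:2]/[C:4]1=C\Br`. It holds a four-membered ring of three carbons and one oxygen. Going round it, the order is C1, C6, O2, C4 and back to C1. C1 is now a ring carbon and a stereocentre, still bearing the ethyl group and its hydrogen. C6 keeps its own oxygen as a carbonyl outside the ring, with O2 as the ring oxygen beside it, which makes the ring a lactone. C4 lies between O2 and C1 and keeps its double bond to the bromine-bearing carbon, so the bromine ends up on an alkene carbon outside the ring.

For this reaction's class there is a card, counted over 47 reactions that we computed ourselves; as drawn, each is a [2+2] cycloaddition of two ketenes to a 4-alkylidene beta-lactone (the diketene type), and each has a path that joins its two ends; all of them pair two ketenes with at most one group each, and have a halogen as their varied group. At ωB97M-V/def2-TZVP//B3LYP-D3(BJ)/def2-SVP in the gas phase, all energies are electronic; a barrier counts from the separated molecules. From 9.3 kcal/mol to 18.6 kcal/mol run the middle eight tenths of the card's barriers; the median of all is 13.7 kcal/mol. Tried on its own members, each left out in turn, the median of the others misses the calculated barrier by 2.9 kcal/mol on the mean; 40% of these estimates lie within two kcal/mol. This reaction's own estimate, made without it, is 13.8 kcal/mol. Computed for this reaction itself, the barrier is 12.0 kcal/mol. Among the card's barriers this one lies inside the span that holds eight of ten. At 1.8 kcal/mol too high, the estimate's miss is smaller than the card's mean error of 2.9 kcal/mol. At the saddle point, for C1-C4 eight of ten of the card's reactions have 1.64 Å to 1.92 Å, the card estimates 1.79 Å, and the calculation gives 1.67 Å; for C6-O2 eight of ten of the card's reactions have 2.35 Å to 2.60 Å, the card estimates 2.45 Å, and the calculation gives 2.44 Å. By how far its bonds have changed, this is a central transition state.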